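`FC(F)/[C:5](=[CH:8]\CCC[CH:2]=[CH2:7])[CH:6]=[CH2:1]`

We have two bonds to make, C8-C2 and C1-C7, on the way across `FC(F)/[C:5](=[CH:8]\CCC[CH:2]=[CH2:7])[CH:6]=[CH2:1]>>FC(F)[C:5]1=[CH:6][CH2:1][CH2:7][C@H:2]2CCC[C@H:8]21`. As drawn, no bond breaks outright: C8-C5, C6-C1 and C2-C7 each drop to a single bond, and C5-C6 rises to a double bond. As drawn, from left to right, this step is an intramolecular Diels-Alder reaction. Let us read the reactant slowly. C1, C6, C5 and C8 make up the diene, C5 carries the difluoromethyl group, and three methylene groups link C8 to C2, the inner carbon of the terminal alkene. The product as drawn has a six-membered ring fused to a five-membered ring, and at the saddle point the ring fusion is cis.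

So how high is the barrier, and which number do we mean when we say "the barrier"? How far does it move when we change the kind of energy, and how far when we change the level?

We need a convention before we write anything down: here the level is ωB97M-V/def2-TZVP//B3LYP-D3(BJ)/def2-SVP in the gas phase, energies are told in electronic energy and a barrier is measured from the reactant at its lowest located minimum, save where something else is named. On that footing the calculation gives the step a barrier of 24.2 kcal/mol at ωB97M-V/def2-TZVP//B3LYP-D3(BJ)/def2-SVP in the gas phase, in electronic energy, above the reactant at its lowest located minimum.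

Now we walk along the kinds of energy, one at a time. With the vibrational ground state counted, we write a barrier of 24.8 kcal/mol at ωB97M-V/def2-TZVP//B3LYP-D3(BJ)/def2-SVP in the gas phase, in electronic energy with zero-point energy, above the reactant at its lowest located minimum. The enthalpy of activation is the enthalpy of the saddle point minus that of the reactant, with zero-point and thermal energy included in both. On the board that becomes a barrier of 23.5 kcal/mol at ωB97M-V/def2-TZVP//B3LYP-D3(BJ)/def2-SVP in the gas phase, in enthalpy, above the reactant at its lowest located minimum. The next line reads as a barrier of 27.4 kcal/mol at ωB97M-V/def2-TZVP//B3LYP-D3(BJ)/def2-SVP in the gas phase, in free energy (harmonic, 1 atm), above the reactant at its lowest located minimum. Giving the low modes their own treatment brings us to a barrier of 26.5 kcal/mol at ωB97M-V/def2-TZVP//B3LYP-D3(BJ)/def2-SVP in the gas phase, in free energy (low modes after Grimme, 1 atm), above the reactant at its lowest located minimum. Then we switch the standard state, and the harmonic treatment gives a barrier of 27.4 kcal/mol at ωB97M-V/def2-TZVP//B3LYP-D3(BJ)/def2-SVP in the gas phase, in free energy (harmonic, 1 M), above the reactant at its lowest located minimum. The other treatment of the low modes gives a barrier of 26.5 kcal/mol at ωB97M-V/def2-TZVP//B3LYP-D3(BJ)/def2-SVP in the gas phase, in free energy (low modes after Grimme, 1 M), above the reactant at its lowest located minimum.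

We turn now to the level of theory. Keeping the structures of the saddle point and of the minima on both sides as B3LYP-D3(BJ)/def2-SVP gave them, the barrier in electronic energy above the reactant at its lowest located minimum in the gas phase is 20.1 kcal/mol at B3LYP-D3(BJ)/def2-SVP, 19.9 kcal/mol at B3LYP-D3(BJ)/6-31G(d), 22.7 kcal/mol at M06-2X/6-311+G(d,p), 25.1 kcal/mol at ωB97X-D/def2-TZVP and 24.2 kcal/mol at ωB97M-V/def2-TZVP. Let us take the shifts one by one. To begin with, in electronic energy in the gas phase, the change from B3LYP-D3(BJ)/def2-SVP to B3LYP-D3(BJ)/6-31G(d)//B3LYP-D3(BJ)/def2-SVP moves the barrier, counted from the reactant at its lowest located minimum, by 0.2 kcal/mol: the two values count as about the same. Next, in electronic energy in the gas phase, the change from B3LYP-D3(BJ)/def2-SVP to M06-2X/6-311+G(d,p)//B3LYP-D3(BJ)/def2-SVP raises the barrier, counted from the reactant at its lowest located minimum, by 2.6 kcal/mol. Then, in electronic energy in the gas phase, the change from B3LYP-D3(BJ)/def2-SVP to ωB97X-D/def2-TZVP//B3LYP-D3(BJ)/def2-SVP raises the barrier, counted from the reactant at its lowest located minimum, by 5.0 kcal/mol.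

Where does the step lead? The step has a reaction energy of -41.4 kcal/mol at B3LYP-D3(BJ)/def2-SVP in the gas phase, in electronic energy, between the minima at the two ends of the path. It has a reaction energy of -45.0 kcal/mol at ωB97M-V/def2-TZVP//B3LYP-D3(BJ)/def2-SVP in the gas phase, in electronic energy, between the minima at the two ends of the path.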